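What happens in the step `C[N:1]=[N+:7]=[N-:9].C[C:2]#[C:8]C(F)F>>C[n:1]1[n:7][n:9][c:8](C(F)F)[c:2]1C`, and how far does its barrier depend on the calculation used?

Two bonds have to be made, N1-C2 and N9-C8, and none of the drawn bonds has to be broken outright. As drawn, from left to right, this step is a 1,3-dipolar cycloaddition of an azide to an alkyne. The azide `C[N:1]=[N+:7]=[N-:9]` is methyl azide: N1 carries the methyl group and is doubly bonded to the central N7, which has the formal positive charge, and N7 is doubly bonded to the terminal N9, which has the formal negative charge. The alkyne `C[C:2]#[C:8]C(F)F` has the triple bond C2-C8, with a methyl group on C2 and a difluoromethyl group on C8. New in the product `C[c:2]1[c:8](C(F)F)[n:9][n:7][n:1]1C` is a five-membered triazole ring, closed by N1-C2 and N9-C8, with N1-N7, N7-N9 and C2-C8 now ring bonds in place of the multiple bonds of the reactants. In it N1 and C2 are neighbours, each with its methyl group, and N9 is joined to C8, which holds the difluoromethyl group.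

Geometries from B3LYP-D3(BJ)/def2-SVP; on them electronic energies in the gas phase, barriers from the complex of the two partners. At M06-2X/def2-TZVP this step's barrier is 26.3 kcal/mol, at ωB97M-V/def2-TZVP 23.9 kcal/mol: a move by -2.4 kcal/mol. Computed alike, 93 steps of its class show a median move of -2.4 kcal/mol; eight of ten of those steps lie between -2.8 kcal/mol and -1.9 kcal/mol: this step lies inside that span. What carries over to a next step computed alike is the barrier at M06-2X/def2-TZVP plus the class's median, with an allowance of 0.5 kcal/mol, as an estimate of the barrier at ωB97M-V/def2-TZVP: eight of ten or more of the counted steps lay inside. If nothing is added, this step's barrier at M06-2X/def2-TZVP is 2.4 kcal/mol off the one at ωB97M-V/def2-TZVP; the sum with the median is 23.9 kcal/mol, 0.0 kcal/mol the distance left: within the allowance. This step is itself among the 93 steps counted.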